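`[H]/N=[C:9](\[N:1]=[CH:4]\C(C)O)[CH3:8]`

With N1-H8 to be made and C8-H8 to be broken in `[H]/N=[C:9](\[N:1]=[CH:4]\C(C)O)[CH3:8]>>[H]/N=[C:9](\[NH+:1]=[CH:4]\[C@H](C)O)[CH2-:8]`, what does the barrier of this step come to in two kinds of calculation, and what carries over to a next step of its class? A class here gathers steps in which the same bonds change; in this step a hydrogen-nitrogen bond forms and a carbon-hydrogen bond breaks; its fellow members are steps that start from one molecule, from two public data sets, recomputed here. Membership goes by the changing bonds and by which of them share an atom, not by what else the molecule bears; the largest member has 9 non-hydrogen atoms.

The reactant is an open chain with two carbon-nitrogen double bonds. Its central carbon, C9, carries three groups: a terminal imine nitrogen bearing one hydrogen, joined through a double bond; the methyl carbon C8, which holds H8 and two further hydrogens; and N1, joined through a single bond. N1 bears no hydrogen and is doubly bonded to C4. C4 bears one hydrogen and a carbon that carries a methyl group and a hydroxyl group. H8 changes its place from C8 to N1, and C9 is the atom joined to both. In the product, N1 bears the former H8 and a formal positive charge, and C8 is a methylene end with two hydrogens and a formal negative charge. The two formal charges cancel, and the product is a neutral molecule.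

The geometries come from B3LYP-D3(BJ)/def2-SVP; the barriers, electronic energies in the gas phase, count from the minimum at the reactant end of the path. This step's barrier reads 71.1 kcal/mol at M06-2X/def2-TZVP and 72.5 kcal/mol at ωB97M-V/def2-TZVP, a move by +1.4 kcal/mol. Over 223 steps of the class, computed alike, that change has a median of -1.2 kcal/mol; its middle eight tenths run from -2.5 kcal/mol to 0.0 kcal/mol: this step lies over the upper end of that span. The class's median move, -1.2 kcal/mol, is smaller than the allowance, so it is the allowance that counts; what carries over to a next step computed alike is the barrier at M06-2X/def2-TZVP plus the class's median, with an allowance of 1.3 kcal/mol, as an estimate of the barrier at ωB97M-V/def2-TZVP: the sum lay that near in eight of ten or more of the steps counted. Two distances for this step: 1.4 kcal/mol between its barriers at M06-2X/def2-TZVP and at ωB97M-V/def2-TZVP as they stand, 2.6 kcal/mol once the median is added (69.9 kcal/mol): the latter is outside the allowance; on this step the median added makes the miss larger, not smaller. This step is one of the 223 steps counted.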